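`C/[CH:3]=[CH:7]/COC/[CH:1]=[CH:6]/[CH:8]=[CH2:2]`

Start with the bonds. C2-C3 forms. C1-C7 forms. Those are the two new bonds, and I take nothing else as made from scratch. Nothing breaks outright either.

Now the bonds that only change their order. C2-C8 drops to a single bond. C6-C1 drops to a single bond. C3-C7 drops to a single bond. C8-C6 rises to a double bond. Six atoms carry all of it.

I check this against the molecule, `C/[CH:3]=[CH:7]/COC/[CH:1]=[CH:6]/[CH:8]=[CH2:2]`. One end holds the chain C2, C8, C6, C1 with its two double bonds. The other end holds the double bond between C3 and C7, and C3 bears a methyl group. An ether chain of carbon, oxygen and carbon links C1 to C7. Everything happens inside one molecule, so closing C1-C7 also closes a ring through the oxygen.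

The product is `C[C@@H:3]1[CH2:2][CH:8]=[CH:6][C@H:1]2COC[C@H:7]21`. I count its rings as drawn. The carbocycle has six members and keeps one double bond. The ring with the oxygen has five members. The two share an edge. The saddle point has the cis shape.

The geometries come next. The saddle point and the minima on both sides were optimised at B3LYP-D3(BJ)/def2-SVP. Every other level is a single point on those structures.

What do I want to know? How high is the barrier at the geometry's own level? What do the other levels make of it? Which way does each shift go, and by how much?

I need a convention before any energy: energies are given in electronic energy at B3LYP-D3(BJ)/def2-SVP in the gas phase, unless something else is named, and a barrier is counted from the reactant at its lowest located minimum.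

For the climb to the saddle point, the barrier in electronic energy above the reactant at its lowest located minimum in the gas phase, always with the saddle point and the minima on both sides as optimised at B3LYP-D3(BJ)/def2-SVP, comes to 24.0 kcal/mol at B3LYP-D3(BJ)/def2-SVP, 22.9 kcal/mol at B3LYP-D3(BJ)/6-31G(d), 26.5 kcal/mol at M06-2X/6-311+G(d,p) and 28.4 kcal/mol at ωB97X-D/6-311+G(d,p).

The other side of the step comes out as a -34.9 kcal/mol reaction energy in electronic energy between the separate, relaxed molecules of the two sides at B3LYP-D3(BJ)/def2-SVP in the gas phase.

Now level by level. I begin with the other basis set under the same name. There, in electronic energy in the gas phase, the change from B3LYP-D3(BJ)/def2-SVP to B3LYP-D3(BJ)/6-31G(d)//B3LYP-D3(BJ)/def2-SVP lowers the barrier, counted from the reactant at its lowest located minimum, by 1.1 kcal/mol. The product side stands at a -35.8 kcal/mol reaction energy in electronic energy between the separate, relaxed molecules of the two sides at B3LYP-D3(BJ)/6-31G(d)//B3LYP-D3(BJ)/def2-SVP in the gas phase.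

Next name. Here in electronic energy in the gas phase, the change from B3LYP-D3(BJ)/def2-SVP to M06-2X/6-311+G(d,p)//B3LYP-D3(BJ)/def2-SVP raises the barrier, counted from the reactant at its lowest located minimum, by 2.5 kcal/mol. With it comes a -37.7 kcal/mol reaction energy in electronic energy between the separate, relaxed molecules of the two sides at M06-2X/6-311+G(d,p)//B3LYP-D3(BJ)/def2-SVP in the gas phase.

One name is left. For this one I find a -40.0 kcal/mol reaction energy in electronic energy between the separate, relaxed molecules of the two sides at ωB97X-D/6-311+G(d,p)//B3LYP-D3(BJ)/def2-SVP in the gas phase. As for the barrier, in electronic energy in the gas phase, the change from B3LYP-D3(BJ)/def2-SVP to ωB97X-D/6-311+G(d,p)//B3LYP-D3(BJ)/def2-SVP raises the barrier, counted from the reactant at its lowest located minimum, by 4.4 kcal/mol.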